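In `CCC/[N:2]=[CH:4]/[CH:5]=[CH:8]\[O:9][C:1](C)=O>>CCC[N:2](/[CH:4]=[CH:5]\[CH:8]=[O:9])[C:1](C)=O`, N2-C1 forms and O9-C1 breaks. The step drawn here, read from left to right, is a 1,5-shift of an acyl group from oxygen to nitrogen. The reactant is an open chain with a propyl group on the imine nitrogen N2. N2 is doubly bonded to C4, C4 is singly bonded to C5, C5 is doubly bonded to C8, and C8 is singly bonded to O9. O9 bears an acetyl group through C1, whose remaining substituents are a methyl group and a carbonyl oxygen. C4, C5 and C8 each carry one hydrogen, and C4 and O9 stand cis across the C5-C8 double bond. The acetyl carbon C1 passes from O9 to N2. Along the chain, N2-C4 drops to a single bond, C4-C5 rises to a double bond, C5-C8 drops to a single bond and C8-O9 rises to a double bond. The product is an amide: N2 carries the propyl group, C4 and C1. C8 is an aldehyde carbon, and N2 and C8 stand cis across the C4-C5 double bond. No structure was relaxed in a solvent model: each such model acts on the gas-phase geometries as they are; the zero of every barrier is the reactant at its lowest located minimum; every barrier here is an electronic energy at B3LYP-D3(BJ)/def2-SVP. From the gas phase to a conductor-like polarizable continuum model of toluene this step's barrier goes from 10.9 kcal/mol to 10.3 kcal/mol: a change of -0.6 kcal/mol. Among the steps counted for the class, 155 in all, the shift of the barrier has -0.9 kcal/mol as its median and -1.5 kcal/mol to -0.2 kcal/mol as the span of eight in ten; this step is one of the counted; it lies within that span. Should a further step of the class come up, take 0.9 kcal/mol off its barrier in the gas phase to estimate the one in the conductor-like model of toluene; the margin that goes with the estimate is 0.7 kcal/mol (so far does the span reach from its median); the margin speaks of the shift alone and leaves open whether the continuum model is right; at 0.7 kcal/mol the margin is over half of the median's 0.9 kcal/mol: the rule says which way the barrier shifts rather than how far. Taking this step as the case, 10.9 kcal/mol less 0.9 kcal/mol is 10.0 kcal/mol, while the conductor-like model of toluene gives 10.3 kcal/mol, a distance of 0.3 kcal/mol, inside the margin; had nothing been taken off, 0.6 kcal/mol would lie between the two.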